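The ring of atoms in which the bonds change can be read off the reaction as drawn, `F/[CH:2]=[CH:6]/[CH:9]=[CH2:4].Fc1c(F)c(F)c(C[CH:5]=[O:3])c(F)c1F>>Fc1c(F)c(F)c(C[C@H:5]2[C@H:2](F)[CH:6]=[CH:9][CH2:4][O:3]2)c(F)c1F`. At the saddle point the reacting atoms form this ring of six: C2, C6, C9 and C4 from the fluorinated diene chain, with the aldehyde carbon C5 and its oxygen O3 closing it. This saddle point is the exo one. The step drawn here, read from left to right, is a hetero-Diels-Alder reaction of a diene with a heterodienophile. C2-C5 and C4-O3 are the new bonds. C5-O3 drops to a single bond. C2-C6 and C9-C4 each drop to a single bond, and C6-C9 rises to a double bond. The product is a six-membered ring holding one oxygen, with fluorine on C2 and the pentafluorophenylmethyl group on C5.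

The saddle point and the minima on both sides were optimised at B3LYP-D3(BJ)/def2-SVP. Each other level named below is a single point on those structures. How high does this saddle point stand, how far apart do the numbers lie from level to level, and what reaction energy goes with each? What follows is electronic energy at B3LYP-D3(BJ)/def2-SVP in the gas phase, with each barrier counted from the separated molecules, wherever nothing else is named. On that footing the step has a barrier of 20.5 kcal/mol at B3LYP-D3(BJ)/def2-SVP in the gas phase, in electronic energy, above the separated molecules. The two sides of the equation are separated by a -28.1 kcal/mol reaction energy at B3LYP-D3(BJ)/def2-SVP in the gas phase, in electronic energy, between the separate, relaxed molecules of the two sides.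

What happens to these numbers when only the basis set is changed? The calculation yields a barrier of 19.2 kcal/mol at B3LYP-D3(BJ)/6-31G(d)//B3LYP-D3(BJ)/def2-SVP in the gas phase, in electronic energy, above the separated molecules. The reaction comes with a -28.7 kcal/mol reaction energy at B3LYP-D3(BJ)/6-31G(d)//B3LYP-D3(BJ)/def2-SVP in the gas phase, in electronic energy, between the separate, relaxed molecules of the two sides. With B3LYP-D3(BJ)/def2-SVP as the reference, B3LYP-D3(BJ)/6-31G(d)//B3LYP-D3(BJ)/def2-SVP gives a barrier, counted from the separated molecules, that is 1.3 kcal/mol lower, in electronic energy in the gas phase.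

The other member of this family, on that basis set, stands next, with a barrier of 28.0 kcal/mol at B3LYP/6-31G(d)//B3LYP-D3(BJ)/def2-SVP in the gas phase, in electronic energy, above the separated molecules. Beside it goes a -21.8 kcal/mol reaction energy at B3LYP/6-31G(d)//B3LYP-D3(BJ)/def2-SVP in the gas phase, in electronic energy, between the separate, relaxed molecules of the two sides. With B3LYP-D3(BJ)/def2-SVP as the reference, B3LYP/6-31G(d)//B3LYP-D3(BJ)/def2-SVP gives a barrier, counted from the separated molecules, that is 7.5 kcal/mol higher, in electronic energy in the gas phase.

What does a second functional give on these structures? Taken first on the basis set of the geometry's own level, it yields a barrier of 24.8 kcal/mol at ωB97X-D/def2-SVP//B3LYP-D3(BJ)/def2-SVP in the gas phase, in electronic energy, above the separated molecules. For the reaction there is a -33.1 kcal/mol reaction energy at ωB97X-D/def2-SVP//B3LYP-D3(BJ)/def2-SVP in the gas phase, in electronic energy, between the separate, relaxed molecules of the two sides. With B3LYP-D3(BJ)/def2-SVP as the reference, ωB97X-D/def2-SVP//B3LYP-D3(BJ)/def2-SVP gives a barrier, counted from the separated molecules, that is 4.3 kcal/mol higher, in electronic energy in the gas phase.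

That functional on its other basis set brings a barrier of 29.0 kcal/mol at ωB97X-D/def2-TZVP//B3LYP-D3(BJ)/def2-SVP in the gas phase, in electronic energy, above the separated molecules. The reaction stands at a -26.7 kcal/mol reaction energy at ωB97X-D/def2-TZVP//B3LYP-D3(BJ)/def2-SVP in the gas phase, in electronic energy, between the separate, relaxed molecules of the two sides. With B3LYP-D3(BJ)/def2-SVP as the reference, ωB97X-D/def2-TZVP//B3LYP-D3(BJ)/def2-SVP gives a barrier, counted from the separated molecules, that is 8.5 kcal/mol higher, in electronic energy in the gas phase.

A third functional remains, on that same basis set. Here the step has a barrier of 27.3 kcal/mol at ωB97M-V/def2-TZVP//B3LYP-D3(BJ)/def2-SVP in the gas phase, in electronic energy, above the separated molecules. With it comes a -29.0 kcal/mol reaction energy at ωB97M-V/def2-TZVP//B3LYP-D3(BJ)/def2-SVP in the gas phase, in electronic energy, between the separate, relaxed molecules of the two sides. With B3LYP-D3(BJ)/def2-SVP as the reference, ωB97M-V/def2-TZVP//B3LYP-D3(BJ)/def2-SVP gives a barrier, counted from the separated molecules, that is 6.8 kcal/mol higher, in electronic energy in the gas phase.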